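The ring of five atoms in which the bonds change can be read off the step as drawn, `Cl[C:4]#[N+:6][O-:1].CN(c1ccccc1)[C:8]#[N:9]>>CN(c1ccccc1)[c:8]1[o:1][n:6][c:4](Cl)[n:9]1`. As drawn, from left to right, this step is a 1,3-dipolar cycloaddition of a nitrile oxide to a cyano group. In the first molecule, `[O-:1][N+:6]#[C:4]Cl`, the atoms C4, N6 and O1 stand in a row, with chlorine on C4, a formal positive charge on N6 and a formal negative charge on O1. In the second, `CN([C:8]#[N:9])c1ccccc1`, C8 and N9 are joined by a triple bond, and C8 also carries the nitrogen that bears the methyl and phenyl groups. Two bonds form, C4-N9 and O1-C8, and they close O1, N6, C4, N9 and C8 into the ring of `CN(c1ccccc1)[c:8]1[n:9][c:4](Cl)[n:6][o:1]1`. The triple bonds C4-N6 and N9-C8 of the two molecules are both drawn as ring bonds in the product.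

How high is the climb on the way there? From which point is that height counted, and how does the number move when the same geometries are taken to other levels?

For the energies, what follows is electronic energy at ωB97M-V/def2-TZVP on geometries from B3LYP-D3(BJ)/def2-SVP in the gas phase, with each barrier counted from the separated molecules, wherever nothing else is named. The step has a barrier of 9.7 kcal/mol above the separated molecules, in electronic energy at ωB97M-V/def2-TZVP//B3LYP-D3(BJ)/def2-SVP in the gas phase. The separated molecules are one possible start. The minimum at the reactant end of the path is another: the complex that the two partners form. From that complex, the same saddle point has a barrier of 16.0 kcal/mol above the complex of the two partners, in electronic energy at ωB97M-V/def2-TZVP//B3LYP-D3(BJ)/def2-SVP in the gas phase. The two starting points can also be compared at the level of the geometries. Counted from the complex of the two partners the barrier in electronic energy at B3LYP-D3(BJ)/def2-SVP in the gas phase is 7.9 kcal/mol higher than counted from the separated molecules. The depth of the complex is no sharp number here: in a double-zeta basis close partners borrow each other's basis functions, and that lowers both the complex and the transition state by a few kcal/mol against the separated molecules.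

What of the level of theory? The saddle point and the minima stay as optimised, and only the evaluation of the energy changes. Side by side, on the geometries optimised at B3LYP-D3(BJ)/def2-SVP, the saddle point's and those of the minima on both sides, the barrier in electronic energy above the separated molecules in the gas phase comes to 5.7 kcal/mol at B3LYP-D3(BJ)/def2-SVP, 4.3 kcal/mol at B3LYP-D3(BJ)/6-31G(d), 6.3 kcal/mol at PBE0-D3(BJ)/def2-SVP, 9.8 kcal/mol at ωB97X-D/def2-SVP and 9.7 kcal/mol at ωB97M-V/def2-TZVP. Each of these can be set against the level of the geometries. A change of basis set alone comes first: in electronic energy in the gas phase, the change from B3LYP-D3(BJ)/def2-SVP to B3LYP-D3(BJ)/6-31G(d)//B3LYP-D3(BJ)/def2-SVP lowers the barrier, counted from the separated molecules, by 1.4 kcal/mol. A change of functional on the same basis is next: in electronic energy in the gas phase, the change from B3LYP-D3(BJ)/def2-SVP to PBE0-D3(BJ)/def2-SVP//B3LYP-D3(BJ)/def2-SVP moves the barrier, counted from the separated molecules, by 0.6 kcal/mol: the two values count as about the same. One further functional on that basis remains: in electronic energy in the gas phase, the change from B3LYP-D3(BJ)/def2-SVP to ωB97X-D/def2-SVP//B3LYP-D3(BJ)/def2-SVP raises the barrier, counted from the separated molecules, by 4.1 kcal/mol.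

Where does the step lead? It leads to the closed ring of the product. The path shows a -61.8 kcal/mol reaction energy between the minima at the two ends of the path, in electronic energy at B3LYP-D3(BJ)/def2-SVP in the gas phase. It also shows a -68.6 kcal/mol reaction energy between the minima at the two ends of the path, in electronic energy at ωB97M-V/def2-TZVP//B3LYP-D3(BJ)/def2-SVP in the gas phase.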